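`CC(C)(C)[C:6](=[CH2:4])[CH-:9][N+:5](C)=[CH2:1]`

A tert-butyl group on C6 and a methyl group on N5 are the only substituents other than hydrogen on the atoms that react in `CC(C)(C)[C:6](=[CH2:4])[CH-:9][N+:5](C)=[CH2:1]>>CC(C)(C)[C:6]1=[CH:9][N:5](C)[CH2:1][CH2:4]1`. The step drawn here, read from left to right, is a 1,5-electrocyclisation of a C-vinyl azomethine ylide. The reactant is an open chain of five atoms, C4, C6, C9, N5 and C1, and each of its two ends is a methylene carbon. C1 is doubly bonded to N5, and C4 is doubly bonded to C6. Between these two double bonds stands C9, which bears one hydrogen and is joined by a single bond as drawn to C6 on one side and to N5 on the other. The formal charges sit on neighbouring atoms: the negative charge on C9, the positive charge on N5. N5 has three neighbours, namely C1, C9 and the carbon of its methyl group; C6 has three, namely C4, C9 and the central carbon of the tert-butyl group. C1 and C4, the two methylene ends, have no bond between them in the reactant. In the step, C1-C4 forms and joins these ends. C9-C6 rises to a double bond. N5-C1 drops to a single bond, and C6-C4 drops to a single bond as well. No bond breaks outright, and both formal charges disappear. The product, `C[N:5]1[CH:9]=[C:6](C(C)(C)C)[CH2:4][CH2:1]1`, is neutral and holds a new five-membered ring of C1, C4, C6, C9 and N5, with two adjacent methylene carbons, the tert-butyl group on C6, the one hydrogen on C9 and the methyl group on N5. Counted from the reactant at its lowest located minimum: electronic energies, gas phase, geometries from B3LYP-D3(BJ)/def2-SVP throughout. +0.9 kcal/mol: by so much this step's barrier moves from B3LYP-D3(BJ)/def2-SVP, 9.9 kcal/mol, to B3LYP-D3(BJ)/def2-TZVP, 10.8 kcal/mol. Among the 49 steps of its class computed alike the median move is +0.5 kcal/mol; between +0.3 kcal/mol and +1.0 kcal/mol lie eight of ten: this step lies inside that span. A small median move, +0.5 kcal/mol: what counts on a next step of this class computed alike is the allowance, 0.5 kcal/mol around the barrier at B3LYP-D3(BJ)/def2-SVP with the median added: it held in eight of ten or more of these steps. For this step too the sum came within the allowance: 10.4 kcal/mol, 0.4 kcal/mol from its barrier at B3LYP-D3(BJ)/def2-TZVP; without the median added the miss is 0.9 kcal/mol; this step is itself among the 49 steps counted.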